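`Br[C:7]([CH:9]=[CH2:3])=[CH2:4].FC(F)[CH:8]=[O:6]`

Let us begin with what hangs on the atoms that will react. The bromine sits on C7, an inner carbon of the diene, bonded to the terminal carbon C4 and to C9. The difluoromethyl group sits on C8, the carbon of the aldehyde, and O6 is the carbonyl oxygen. On the board we have `Br[C:7]([CH:9]=[CH2:3])=[CH2:4].FC(F)[CH:8]=[O:6]>>FC(F)[C@H:8]1[CH2:4][C:7](Br)=[CH:9][CH2:3][O:6]1`.

As drawn, from left to right, this step is a hetero-Diels-Alder reaction of a diene with a heterodienophile.

Reading across the arrow, C4-C8 forms and C3-O6 forms. C8-O6 drops to a single bond, as do C4-C7 and C9-C3, while C7-C9 rises to a double bond. The product ring as drawn has six atoms, one of them oxygen. We follow the exo path, with a ring of six reacting atoms at the transition state.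

What should this cost? The forecaster reasoned that a carbonyl group would be a poor acceptor and that this ring formation would be intrinsically slow. The forecaster expected the two fluorines to draw electron density away and to ease the climb relative to a plain aldehyde. The forecaster judged that the bromine would have only a small effect on the barrier. For the overall energy, trading two pi bonds for two sigma bonds should be favorable. The forecaster argued that the strong carbonyl pi bond would trim that gain relative to an all-carbon case.

Before we write any height on the board, we fix one convention: unless the sentence names something else, read every energy as electronic energy at ωB97M-V/def2-TZVP on geometries from B3LYP-D3(BJ)/def2-SVP in the gas phase and every barrier as measured from the separated molecules. The saddle point then stands at a 19.0 kcal/mol barrier at ωB97M-V/def2-TZVP//B3LYP-D3(BJ)/def2-SVP in the gas phase, in electronic energy, above the separated molecules. On the climb itself, the blind forecast of 23.0 kcal/mol for the barrier in electronic energy above the separated molecules at ωB97M-V/def2-TZVP//B3LYP-D3(BJ)/def2-SVP in the gas phase turned out 4.0 kcal/mol too high.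

Now we walk through the kinds of energy for this same saddle point. Zero-point energy is the vibrational energy that a molecule keeps even in its lowest vibrational state. With that term in the count, we write a 21.0 kcal/mol barrier at ωB97M-V/def2-TZVP//B3LYP-D3(BJ)/def2-SVP in the gas phase, in electronic energy with zero-point energy, above the separated molecules. Enthalpy comes next, with a 20.1 kcal/mol barrier at ωB97M-V/def2-TZVP//B3LYP-D3(BJ)/def2-SVP in the gas phase, in enthalpy, above the separated molecules. The harmonic treatment of free energy gives a 34.6 kcal/mol barrier at ωB97M-V/def2-TZVP//B3LYP-D3(BJ)/def2-SVP in the gas phase, in free energy (harmonic, 1 atm), above the separated molecules. Treating the low modes after Grimme, we have a 35.0 kcal/mol barrier at ωB97M-V/def2-TZVP//B3LYP-D3(BJ)/def2-SVP in the gas phase, in free energy (low modes after Grimme, 1 atm), above the separated molecules. Switching the standard state, we reach a 33.1 kcal/mol barrier at ωB97M-V/def2-TZVP//B3LYP-D3(BJ)/def2-SVP in the gas phase, in free energy (low modes after Grimme, 1 M), above the separated molecules. The harmonic counterpart is a 32.7 kcal/mol barrier at ωB97M-V/def2-TZVP//B3LYP-D3(BJ)/def2-SVP in the gas phase, in free energy (harmonic, 1 M), above the separated molecules.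

Where else can the count begin? Here the calculation has a 20.5 kcal/mol barrier at ωB97M-V/def2-TZVP//B3LYP-D3(BJ)/def2-SVP in the gas phase, in electronic energy, above the complex of the two partners. From that same complex, the low-mode treatment has a 23.6 kcal/mol barrier at ωB97M-V/def2-TZVP//B3LYP-D3(BJ)/def2-SVP in the gas phase, in free energy (low modes after Grimme, 1 atm), above the complex of the two partners.

Where does the step lead? The path has a reaction energy of -31.7 kcal/mol at ωB97M-V/def2-TZVP//B3LYP-D3(BJ)/def2-SVP in the gas phase, in electronic energy, between the minima at the two ends of the path. The two sides have a reaction energy of -34.7 kcal/mol at ωB97M-V/def2-TZVP//B3LYP-D3(BJ)/def2-SVP in the gas phase, in electronic energy, between the separate, relaxed molecules of the two sides. The blind forecast of -17.0 kcal/mol for the reaction energy in electronic energy between the separate, relaxed molecules of the two sides at ωB97M-V/def2-TZVP//B3LYP-D3(BJ)/def2-SVP in the gas phase turned out 17.7 kcal/mol too high.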